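`N#Cc1ccc([C:1]2=[CH:3][CH2:7][S:2](=O)(=O)[CH2:4]2)cc1`

Two bonds have to break, C7-S2 and C4-S2, and no pair of atoms that stands apart in the reactant has to be joined: `N#Cc1ccc([C:1]2=[CH:3][CH2:7][S:2](=O)(=O)[CH2:4]2)cc1>>N#Cc1ccc([C:1]([CH:3]=[CH2:7])=[CH2:4])cc1.O=[S:2]=O`.

The step drawn here, read from left to right, is a cheletropic loss of sulfur dioxide from a 3-sulfolene to a diene.

The reactant is built on a five-membered ring of C1, C3, C7, S2 and C4, with sulfur as the one atom in the ring that is not carbon. S2 carries two oxygens, each drawn with a double bond, and its two ring neighbours are the methylene carbons C7 and C4. C1 and C3 share the one carbon-carbon double bond of the ring. C3 carries a single hydrogen. C1 carries a benzene ring, which has a cyano group on the carbon opposite its point of attachment. The two carbons bonded to S2 therefore differ in their neighbours: C4 is attached to the aryl-bearing C1, and C7 is attached to C3, the ring carbon with the hydrogen.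

S2 departs with both its oxygens as sulfur dioxide, the smaller of the two products. The other product is an open chain of four carbons in the sequence C7, C3, C1, C4. C7-C3 rises to a double bond, C1-C4 rises to a double bond, and C3-C1 drops to a single bond. C7 and C4 are the terminal methylene carbons of this diene, and the aryl group stands on its inner carbon C1.

Every barrier here is an electronic energy at B3LYP-D3(BJ)/def2-SVP; no structure was relaxed in a solvent model: each such model acts on the gas-phase geometries as they are; each barrier stands above the reactant at its lowest located minimum.

For this step a barrier of 19.6 kcal/mol in the gas phase stands beside one of 20.8 kcal/mol in a conductor-like polarizable continuum model of toluene: the change of medium shifts the barrier by +1.2 kcal/mol.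

Taking the 494 counted steps of the class together, the shift of the barrier has +0.7 kcal/mol as its median and +0.1 kcal/mol to +1.2 kcal/mol as the span of eight in ten; this step, itself counted, lies at the upper edge of that span.

Should a further step of the class come up, the class's rule gives that step's barrier in the conductor-like model of toluene as the one in the gas phase plus 0.7 kcal/mol; the margin on that is 0.6 kcal/mol, the span's greatest distance from the median; the margin is as wide as the shift scatters in the class and says nothing of a model's accuracy; with 0.6 kcal/mol of margin on 0.7 kcal/mol, eight cases of ten share the sign of the shift, while its size runs from +0.1 kcal/mol to +1.2 kcal/mol.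

This step's barrier by the rule is 19.6 kcal/mol plus 0.7 kcal/mol, which is 20.3 kcal/mol; the barrier computed in the conductor-like model of toluene is 20.8 kcal/mol, a distance of 0.5 kcal/mol, inside the margin; had nothing been added, 1.2 kcal/mol would lie between the two. On the same geometries the more reliable ωB97M-V/def2-TZVP gives this step a gas-phase barrier of 33.6 kcal/mol.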